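The forecaster could see the drawn structures and the bonds that change, and it could see no number from the calculation. The step as drawn is `N#CC[C:4]#[N+:5][S-:3].CO[C:6]1=[CH:7]CCC1=O>>CO[C@:6]12C(=O)CC[C@H:7]1[C:4](CC#N)=[N:5][S:3]2`.

The step drawn here, read from left to right, is a 1,3-dipolar cycloaddition of a nitrile sulfide to an alkene.

Partner A is `N#CC[C:4]#[N+:5][S-:3]`, which bears S3, C4 and N5, and partner B is `CO[C:6]1=[CH:7]CCC1=O`, which bears C6 and C7. In partner A, C4 carries the cyanomethyl group, and the chain runs from C4 through N5 to S3. Partner B as drawn is a ring of five atoms. Its ring double bond joins C6 and C7. C6 carries the methoxy group and is bonded to the carbonyl carbon, while C7 carries one hydrogen. Two bonds form, C4-C7 and S3-C6. C7-C6 drops to a single bond, and in the product C4 and N5 stand joined by a double bond.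

What should the transition state look like? The forecaster reasoned that the carbonyl made C7 the electrophilic carbon of the double bond. It reasoned that the cyanomethyl group left C4 as the end best matched to C7. It pictured C4 close to C7 at the transition state. It expected S3 to hover at a long distance from C6, since it thought sulfur bonds long by nature.

Where on the path should that point lie? The forecaster reasoned that nitrile sulfides were high-energy dipoles with strongly exothermic additions. It concluded that both forming bonds would stand distant from their product lengths at an early transition state.

What of the barrier? The forecaster judged partner B a good partner for such a dipole. It inferred a figure for the barrier from that judgment.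

The calculation comes next, and energies open it. What follows is electronic energy at ωB97M-V/def2-TZVP on geometries from B3LYP-D3(BJ)/def2-SVP in the gas phase wherever nothing else is named, with each barrier counted from the separated molecules.

What energy separates the two sides of the step? The calculation gives a reaction energy in electronic energy between the separate, relaxed molecules of the two sides at ωB97M-V/def2-TZVP//B3LYP-D3(BJ)/def2-SVP in the gas phase that comes to -53.2 kcal/mol.

How high is the barrier? The climb comes out as a barrier of 4.7 kcal/mol in electronic energy above the separated molecules at ωB97M-V/def2-TZVP//B3LYP-D3(BJ)/def2-SVP in the gas phase. The blind forecast of 16.0 kcal/mol for the barrier in electronic energy above the separated molecules at ωB97M-V/def2-TZVP//B3LYP-D3(BJ)/def2-SVP in the gas phase was 11.3 kcal/mol too high.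

What goes into that climb? The electronic distortion energy of partner A at B3LYP-D3(BJ)/def2-SVP in the gas phase, 9.4 kcal/mol, is larger than that of partner B, 4.5 kcal/mol. Against these costs stands an electronic interaction energy of -16.9 kcal/mol between the two distorted partners at the transition state at B3LYP-D3(BJ)/def2-SVP in the gas phase.

Which pair of frontier orbitals faces the other across the gap? Partner A has the HOMO of partner A at -6.3 eV at B3LYP-D3(BJ)/def2-SVP and the LUMO of partner A at -1.1 eV at B3LYP-D3(BJ)/def2-SVP. Partner B has the HOMO of partner B at -6.3 eV at B3LYP-D3(BJ)/def2-SVP and the LUMO of partner B at -1.3 eV at B3LYP-D3(BJ)/def2-SVP. The gap from the HOMO of partner A to the LUMO of partner B at B3LYP-D3(BJ)/def2-SVP, 5.0 eV, and the gap from the HOMO of partner B to the LUMO of partner A at B3LYP-D3(BJ)/def2-SVP, 5.2 eV, are about the same.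

How long is the new carbon-carbon contact at the saddle point? The optimised structure has C4-C7 at 2.26 Å at the transition state. The forecast of 2.20 Å for C4-C7 was 0.06 Å too short, which counts as a hit. The path ends with C4-C7 at 1.51 Å at the product end of the path.

And the contact from sulfur to the methoxy-bearing carbon? Here the optimised structure has S3-C6 at 3.15 Å at the transition state. The forecast of 2.62 Å for S3-C6 was 0.53 Å too short. The path ends with S3-C6 at 1.90 Å at the product end of the path.

Now the look of the transition state. By bond order is meant the Wiberg bond order in the IAO basis, by charge the IAO charge, at B3LYP-D3(BJ)/def2-SVP.

How far have the two forming bonds come? The calculation has a C4-C7 bond order of 0.25 at the transition state and an S3-C6 bond order of 0.10. Beside them stand a C4-N5 bond order of 2.20 and a C7-C6 bond order of 1.49. C4-C7 has made 26% of its change in bond order, and S3-C6 has made 11% of its change in bond order. On average the two forming bonds stand at 18% of their change in bond order. The path has a single stage. The blind forecast that the transition state would be early holds: the transition state is early.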